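Read the groups on the reacting atoms straight off the drawing: `[cH:4]1[cH:10][n:6][n:8][cH:11][n:1]1.CO/[CH:2]=[CH:9]/C=O>>CO[C@@H:2]1[C@@H:10]2[CH:4]=[N:1][C@@H:11]([N:8]=[N:6]2)[C@H:9]1C=O`. As drawn, from left to right, this step is a Diels-Alder reaction of an azine with an alkene. In the open-chain alkene, C2 carries a methoxy group and C9 carries an aldehyde group, the two groups trans across the double bond, and each of these two carbons also has one hydrogen. The other starting molecule is a six-membered ring of three carbons and three nitrogens, running C4, C10, N6, N8, C11, N1 and back to C4, with one hydrogen on each carbon. Its reacting carbons are C10, whose ring neighbours are C4 and N6, and C11, whose ring neighbours are N8 and N1. The right side shows one product, a bicyclic molecule with C10 and C11 as its bridgeheads, joined by three bridges of two atoms each: C4 and N1, N6 and N8, C2 and C9. C10-C2 forms, and C11-C9 forms. C2-C9 drops to a single bond. N6-N8 rises to a double bond, and C4-N1 rises to a double bond. C10-N6, N8-C11, C4-C10 and C11-N1 each drop to a single bond. The geometries come from B3LYP-D3(BJ)/def2-SVP and stay the same at both levels; each reaction energy is taken between the separate, relaxed molecules of the two sides; the energies are electronic, in the gas phase. This step's reaction energy reads -5.5 kcal/mol at M06-2X/def2-TZVP and -9.0 kcal/mol at ωB97M-V/def2-TZVP: a shift of -3.5 kcal/mol. Within the class, over 586 counted steps, the median shift is -3.1 kcal/mol, with eight of ten between -3.7 kcal/mol and -2.6 kcal/mol; this step, one of those counted, lies inside that span. For a further step in this class, its reaction energy at M06-2X/def2-TZVP less 3.1 kcal/mol stands for the one at ωB97M-V/def2-TZVP; 0.6 kcal/mol is the margin (how far that span reaches from its median); the margin is on the shift between the two levels alone, not on how accurate either level is. This step by the rule: -5.5 kcal/mol less 3.1 kcal/mol comes to -8.6 kcal/mol; at ωB97M-V/def2-TZVP the calculation gives -9.0 kcal/mol, 0.4 kcal/mol away, inside the margin.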